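`FC(F)[CH2:8][OH:3].CS(=O)(=O)/[N:2]=[CH:7]/c1ccccc1`

Start with the drawing and trust nothing else. In the first partner C8 carries H8, a second hydrogen, the oxygen O3 and a difluoromethyl group, and O3 carries H3. In the second partner N2 is double-bonded to C7 and bears a methylsulfonyl group, while C7 bears a phenyl ring and one hydrogen. The step as drawn is `FC(F)[CH2:8][OH:3].CS(=O)(=O)/[N:2]=[CH:7]/c1ccccc1>>FC(F)[CH:8]=[O:3].CS(=O)(=O)[NH:2][CH2:7]c1ccccc1`. The step drawn here, read from left to right, is an uncatalysed transfer of two hydrogens from an alcohol to an imine.

Which bonds must change? H8-C7 and H3-N2 form, while H8-C8 and O3-H3 break. In the drawing, C8-O3 rises to a double bond and C7-N2 drops to a single bond.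

What could one foresee from this alone? The forecaster reasoned that the barrier would be set by forcing a carbon-hydrogen bond against the carbon-nitrogen double bond with neither metal nor acid to help. It expected H8 to travel as a hydride and to stand roughly midway between C8 and C7 at the transition state, which would make that transition state central. The forecaster thought the sulfonyl group would leave N2 a weak base until C7 had taken H8. So O3-H3 should break before H3-N2 forms. The path should then run in two stages through one barrier: hydride transfer and then proton relay.

Now to the calculation. Unless something else is named, barriers are counted from the complex of the two partners and given in electronic energy, in the gas phase, at B3LYP-D3(BJ)/def2-SVP. The bond orders are of Wiberg's kind, in the IAO basis.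

Where does the transition state lie? 43% of the stretch of the path in which the bonds change lies before the transition state.

And what holds H8 and H3 at that point, and to which atoms? 43% of the way along the stretch of the path in which the bonds change, the electronic energy at B3LYP-D3(BJ)/def2-SVP in the gas phase lies 37.5 kcal/mol above the complex of the two partners; H8-C7 measures 1.44 Å (bond order 0.38), H3-N2 measures 1.15 Å (0.61), H8-C8 measures 1.29 Å (0.52), O3-H3 measures 1.37 Å (0.29).

How high is that barrier, once the sceptic asks for a second opinion? One figure is a barrier that comes to 41.1 kcal/mol above the complex of the two partners, in electronic energy at ωB97M-V/def2-TZVP//B3LYP-D3(BJ)/def2-SVP in the gas phase. The path's own figure is a barrier that comes to 37.5 kcal/mol above the complex of the two partners, in electronic energy at B3LYP-D3(BJ)/def2-SVP in the gas phase. The blind forecast of 33.0 kcal/mol for the barrier in electronic energy above the complex of the two partners at B3LYP-D3(BJ)/def2-SVP in the gas phase came out 4.5 kcal/mol too low.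

How far have the four forming and breaking bonds moved by then? The blind forecast that the transition state would be central holds: the four forming and breaking bonds have made 54% of their change in bond order at the transition state, on average: by that measure (under 40% early, over 60% late) it is central; where it lies on the way, in per cent of the stretch, is another measure.

Does O3-H3 really go before H3-N2? O3-H3 reaches half of its change at 36% of the stretch of the path in which the bonds change, and H3-N2 reaches half of its change at 36% of that stretch. The blind forecast that O3-H3 would change before H3-N2 along the path stays open: the calculation does not settle it.

And the two bonds to H8? H8-C8 reaches half of its change at 46% of the stretch of the path in which the bonds change, and H8-C7 reaches half of its change at 47% of that stretch. The blind forecast that the hydride would move before the proton does not hold: the bonds to H3 reach half of their change first. As for the shape of the path, the blind forecast that the path would run in two stages does not hold: the path runs in one stage.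

Where do H8 and H3 stand near the close of the stretch, and can C8 and O3 still claim them? 98% of the way along the stretch of the path in which the bonds change, the electronic energy at B3LYP-D3(BJ)/def2-SVP in the gas phase lies 20.9 kcal/mol above the complex of the two partners; H8-C7 measures 1.12 Å (bond order 0.86), H3-N2 measures 1.02 Å (0.85), H8-C8 measures 1.95 Å (0.05), O3-H3 measures 1.79 Å (0.06). From the point at 98% of that stretch the energy has 11.7 kcal/mol yet to fall to the minimum at the product end of the path. The calculation also gives a reaction energy of 9.2 kcal/mol between the minima at the two ends of the path, in electronic energy at B3LYP-D3(BJ)/def2-SVP in the gas phase.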